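Let us put the two alkenes on the board: `C/[CH:1]=[CH:2]/OC(F)(F)F` and `C/[CH:1]=[CH:2]/C`, each facing the peracid `O=C(OO)c1ccc(Cl)cc1`. We call them the trifluoromethoxy member and the methyl member. In both, the double bond runs between C1 and C2, and C1 carries a methyl group. The one change sits on C2, which holds a trifluoromethoxy group in one alkene and a methyl group in the other. C2 is itself a reacting atom, one that gains a bond to oxygen.

Here is the step with its labels: `C/[CH:1]=[CH:2]/OC(F)(F)F.Clc1ccc([C:5](=[O:6])[O:9][OH:3])cc1>>C[C@H:1]1[C@H:2](OC(F)(F)F)[O:3]1.Clc1ccc([C:5]([OH:6])=[O:9])cc1`. O3 is the peracid oxygen that carries H3. C1-O3, C2-O3 and H3-O6 form, while O3-H3 and O3-O9 break, and the products are the epoxide `C[C@@H]1O[C@H]1OC(F)(F)F` and the acid `O=C(O)c1ccc(Cl)cc1`.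

What should the change do? The forecaster reasoned that the peracid oxygen would seek electron density in the double bond. It expected the two alkyl groups of the methyl member to make that alkene a good nucleophile. The forecaster thought that the oxygen on C2 could donate a lone pair, but that its trifluoromethyl group would pull density off that oxygen and suppress the donation. It reasoned that inductive withdrawal would then drain the double bond and leave a poorer nucleophile. The forecaster concluded that the methyl member would have the lower barrier, and it guessed at the size of the gap as well.

Unless something else is named, barriers are counted from the separated molecules and given in electronic energy, in the gas phase, at ωB97M-V/def2-TZVP//B3LYP-D3(BJ)/def2-SVP. Concerning the two barriers, the blind forecast that the methyl member would have the lower barrier holds: the barrier in electronic energy above the separated molecules at ωB97M-V/def2-TZVP//B3LYP-D3(BJ)/def2-SVP in the gas phase for the methyl member, 19.5 kcal/mol, is lower than that for the trifluoromethoxy member, 22.8 kcal/mol. The blind forecast of 3.0 kcal/mol for the gap by which the methyl member would lie below the other, both barriers taken in electronic energy above the separated molecules at ωB97M-V/def2-TZVP//B3LYP-D3(BJ)/def2-SVP in the gas phase, came out 0.3 kcal/mol too small, which counts as a hit. In the calculation, the barrier in electronic energy above the separated molecules at ωB97M-V/def2-TZVP//B3LYP-D3(BJ)/def2-SVP in the gas phase of the trifluoromethoxy member lies 3.3 kcal/mol above that of the methyl member.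

Now we go to the transition state of each member, bond by bond. A word on our yardstick: bond orders are Wiberg bond orders in the IAO basis, at B3LYP-D3(BJ)/def2-SVP.

The bond to ask about now is C2-O3, at the carbon that carries the varied group. C2-O3 at the transition state of the trifluoromethoxy member, 2.06 Å, is shorter than that bond at the transition state of the methyl member, 2.13 Å.

Its partner on the other carbon is C1-O3. C1-O3 at the transition state of the trifluoromethoxy member, 2.08 Å, and C2-O3, 2.06 Å, are about the same, and C1-O3 and C2-O3 are about equally far along at the transition state of the trifluoromethoxy member. Turning to the methyl member, C2-O3 at the transition state of the methyl member, 2.13 Å, is longer than C1-O3, 2.09 Å, while at the transition state of the methyl member, C1-O3 and C2-O3 are about equally far along.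

Now we walk across the peracid to H3, on its way from O3 to O6. H3-O6 at the transition state of the methyl member, 1.64 Å, is longer than that bond at the transition state of the trifluoromethoxy member, 1.59 Å. For the trifluoromethoxy member, H3-O6 and O3-H3 are about equally far along at the transition state of the trifluoromethoxy member. Measured against the carbon-oxygen bonds, at the transition state of the methyl member, H3-O6 is less advanced than C1-O3, and C1-O3 is further along than H3-O6 at the transition state of the trifluoromethoxy member.

That leaves the peroxide link, O3-O9. At the transition state of the methyl member, O3-O9 is further along than O3-H3, and at the transition state of the trifluoromethoxy member, O3-H3 is less advanced than O3-O9.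

Setting the two members side by side, the two members are about the same in the C1-O3 distance, the O3-H3 distance, the O3-O9 distance, the mean share of their change in bond order that the several forming and breaking bonds have made and the synchronicity, all at the transition state. On the place of the saddle point along the path, the transition state is early in both members.

At the end of the step stand the epoxide and the acid, and there the reaction energy in electronic energy between the separate, relaxed molecules of the two sides at ωB97M-V/def2-TZVP//B3LYP-D3(BJ)/def2-SVP in the gas phase for the methyl member, -53.2 kcal/mol, is higher than that for the trifluoromethoxy member, -54.8 kcal/mol.

How does the barrier go with the C2-O3 distance at the transition state?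

In this pair the lower barrier in electronic energy above the separated molecules at ωB97M-V/def2-TZVP//B3LYP-D3(BJ)/def2-SVP in the gas phase goes with the longer C2-O3 distance at the transition state.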